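In `Cc1ccc([C:2](=[O:4])[CH2:7][SiH3:3])cc1>>Cc1ccc([C:2]([O:4][SiH3:3])=[CH2:7])cc1`, one bond has to form, Si3-O4, and one has to break, Si3-C7. O4 stands on C2, C2 is joined to C7, and C7 carries Si3. In the same step C7-C2 rises to a double bond and C2-O4 drops to a single bond, while the methyl-bearing ring on C2 keeps its bonds as drawn. The step drawn here, read from left to right, is a 1,3-shift of a silyl group from carbon to oxygen.

What has to be known? How high is the saddle point that separates the two ends? And what does that height depend on: the kind of energy, the level, the medium?

A barrier needs its terms fixed. The setting, unless another is named: electronic energy, ωB97M-V/def2-TZVP//B3LYP-D3(BJ)/def2-SVP, the gas phase, with a barrier measured from the reactant at its lowest located minimum. For this step the calculation arrives at a barrier of 26.0 kcal/mol in electronic energy above the reactant at its lowest located minimum at ωB97M-V/def2-TZVP//B3LYP-D3(BJ)/def2-SVP in the gas phase.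

That figure counts the bare electronic energy alone, and a sceptic asks what each further term does to it. Vibrations at their ground level come in next, with a barrier of 25.4 kcal/mol in electronic energy with zero-point energy above the reactant at its lowest located minimum at ωB97M-V/def2-TZVP//B3LYP-D3(BJ)/def2-SVP in the gas phase. The enthalpy of activation is the heat taken up at constant pressure in going from the reactant to the saddle point. For this step it appears as a barrier of 25.0 kcal/mol in enthalpy above the reactant at its lowest located minimum at ωB97M-V/def2-TZVP//B3LYP-D3(BJ)/def2-SVP in the gas phase. Free energy is the next kind to check, and it stands as a barrier of 25.0 kcal/mol in free energy (harmonic, 1 atm) above the reactant at its lowest located minimum at ωB97M-V/def2-TZVP//B3LYP-D3(BJ)/def2-SVP in the gas phase. Handling the low modes differently brings a barrier of 25.4 kcal/mol in free energy (low modes after Grimme, 1 atm) above the reactant at its lowest located minimum at ωB97M-V/def2-TZVP//B3LYP-D3(BJ)/def2-SVP in the gas phase. Does the standard state matter? With those same low modes the calculation has a barrier of 25.4 kcal/mol in free energy (low modes after Grimme, 1 M) above the reactant at its lowest located minimum at ωB97M-V/def2-TZVP//B3LYP-D3(BJ)/def2-SVP in the gas phase.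

Next comes the method itself, with the structures held fixed. What does each level give for this one saddle point? Here, on the geometries optimised at B3LYP-D3(BJ)/def2-SVP, the saddle point's and those of the minima on both sides, the barrier in electronic energy above the reactant at its lowest located minimum in the gas phase comes to 30.0 kcal/mol at B3LYP-D3(BJ)/def2-SVP, 26.4 kcal/mol at M06-2X/def2-TZVP, 25.2 kcal/mol at PBE0-D3(BJ)/def2-TZVP, 28.3 kcal/mol at ωB97X-D/def2-TZVP and 26.0 kcal/mol at ωB97M-V/def2-TZVP.

One question remains: what does a surrounding continuum do? For the first solvent, the barrier, counted from the reactant at its lowest located minimum, moves by 0.6 kcal/mol on the way from the gas phase into the SMD (solvation model based on density) continuum model of acetonitrile, at B3LYP-D3(BJ)/def2-SVP, in electronic energy: the two values count as about the same. The other solvent gets the same test. There, the barrier, counted from the reactant at its lowest located minimum, moves by 0.5 kcal/mol on the way from the gas phase into the SMD (solvation model based on density) continuum model of toluene, at B3LYP-D3(BJ)/def2-SVP, in electronic energy: the two values count as about the same.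

Where does the step lead? It ends at `[CH2:7]=[C:2]([O:4][SiH3:3])c1ccc(C)cc1`, with Si3 now on O4 and C7 a methylene end.

The step has a reaction energy of -3.8 kcal/mol in electronic energy between the minima at the two ends of the path at B3LYP-D3(BJ)/def2-SVP in the gas phase.

The path closes with a reaction energy of -6.4 kcal/mol in electronic energy between the minima at the two ends of the path at ωB97M-V/def2-TZVP//B3LYP-D3(BJ)/def2-SVP in the gas phase.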